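The forecaster could see the two structures, the bonds that change, the level and the medium, and it could see no number from the calculation. The step as drawn is `CN(C)C(=O)[c:10]1[c:4]([O:12][CH2:9][CH:7]=[CH2:1])[cH:2]c[cH:8][cH:11]1>>CN(C)C(=O)[C@:10]1([CH2:1][CH:7]=[CH2:9])[C:4](=[O:12])[CH:2]=C[CH:8]=[CH:11]1`. As drawn, from left to right, this step is a Claisen-type [3,3]-sigmatropic rearrangement of an allyl vinyl or allyl aryl ether, sulfide or amine.

Read the left side atom by atom. A benzene ring carries two neighbouring groups: C4 holds the ether oxygen O12, and C10 holds the dimethylamide group. From O12 the allyl chain runs through C9 and C7 to C1, with the double bond between C7 and C1. On the right side the same ring of six carbons has a ketone at C4, and C10 holds both the dimethylamide group and the allyl chain, joined through C1. C10-C1 forms and O12-C9 breaks. C4-O12 rises to a double bond, C9-C7 rises to a double bond and C7-C1 drops to a single bond. C10 ends with four carbon neighbours.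

The forecaster reasoned that the benzene ring would be partly given up on the way to the saddle point and that this should be paid for in the barrier. It reasoned that the new quaternary carbon at C10 would leave the product no simple proton shift back to a benzene ring. The forecaster concluded that the step would cost energy overall. The forecaster thought the dimethylamide group on C10 would stand in the way of the new bond and would push the barrier above that of an unsubstituted aryl allyl ether. The carbonyl of that group was thought to give little electronic help. The forecaster concluded that the transition state would be central. The forecaster pictured O12-C9 well stretched at that point. It expected C10-C1 to be somewhat longer than O12-C9. The forecaster guessed a figure for the barrier and for each of these two lengths.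

The calculation takes up these questions one at a time. The setting, unless another is named: electronic energy, ωB97M-V/def2-TZVP//B3LYP-D3(BJ)/def2-SVP, the gas phase, with a barrier measured from the reactant at its lowest located minimum. Its saddle point has a single imaginary frequency of 303i cm-1, and the path has a single stage. The climb from `C=CCOc1ccccc1C(=O)N(C)C` comes out as a barrier that comes to 38.1 kcal/mol in electronic energy above the reactant at its lowest located minimum at ωB97M-V/def2-TZVP//B3LYP-D3(BJ)/def2-SVP in the gas phase. The blind forecast of 35.0 kcal/mol for the barrier in electronic energy above the reactant at its lowest located minimum at ωB97M-V/def2-TZVP//B3LYP-D3(BJ)/def2-SVP in the gas phase lies 3.1 kcal/mol under the calculated value. The whole step carries a reaction energy of 9.9 kcal/mol in electronic energy between the reactant and the product, each at its lowest located minimum at ωB97M-V/def2-TZVP//B3LYP-D3(BJ)/def2-SVP in the gas phase.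

Next comes the place of the saddle point on the path. Bond orders are Wiberg bond orders in the IAO basis and charges are IAO charges, at B3LYP-D3(BJ)/def2-SVP. The bond that forms and the bond that breaks stand at a bond order of 0.34 for C10-C1 at the transition state and a bond order of 0.24 for O12-C9. Beside them stand a bond order of 1.46 for C4-O12, a bond order of 1.55 for C9-C7 and a bond order of 1.41 for C7-C1. Inside the carbon ring the calculation has a bond order of 1.14 for C10-C4, a bond order of 1.18 for C4-C2 and a bond order of 1.25 for C11-C10. As for the distance travelled, C10-C1 has covered 37% of the way to its product bond order, and O12-C9 has covered 75% of the way to its product bond order. The two forming and breaking bonds have made 56% of their change in bond order on average. The blind forecast that the transition state would be central holds: the transition state is central. At the transition state, O12-C9 is further along than C10-C1, and along the path C10-C1 lags behind O12-C9. C10-C1 makes up 51% of the stretching of the two forming and breaking bonds in the imaginary mode, and O12-C9 makes up 49% of the stretching of the two forming and breaking bonds in the imaginary mode.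

The oxygen of the breaking bond starts with a charge of -0.38 e on O12 at the reactant end of the path and stands at a charge of -0.47 e on O12 at the transition state. Its carbon partner starts with a charge of -0.04 e on C9 at the reactant end of the path and stands at a charge of -0.15 e on C9 at the transition state.

That leaves the two distances. The new carbon-carbon bond ends with C10-C1 at 1.58 Å at the product end of the path, and the calculated geometry on the way there has C10-C1 at 2.25 Å at the transition state. The forecast of 2.22 Å for C10-C1 is 0.03 Å shorter than the calculated value and counts as a hit. The carbon-oxygen bond sets out with O12-C9 at 1.43 Å at the reactant end of the path, and the same geometry has O12-C9 at 2.22 Å at the transition state. The forecast of 2.02 Å for O12-C9 is 0.20 Å shorter than the calculated value.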